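Which bonds change when this azide meets this nitro-bearing alkene, and how high is the climb on the way?

Let us begin at the reactant end of the path and read the two molecules one at a time. The azide `CS(=O)(=O)[N:4]=[N+:6]=[N-:7]` has a methylsulfonyl group bonded to N4, and N4, N6 and N7 make a chain of three nitrogens, with N7 at the end of the chain. The alkene `CC/[CH:9]=[CH:3]/[N+](=O)[O-]` has a double bond between C9 and C3; C3 bears the nitro group, C9 bears an ethyl group, and each of these two carbons keeps one hydrogen.

On the other side of the arrow stands a single molecule, `CC[C@H:9]1[N:4](S(C)(=O)=O)[N:6]=[N:7][C@@H:3]1[N+](=O)[O-]`. It holds a ring of five atoms: N4, N6, N7, C3 and C9. In that ring N4 is bonded to N6 and to C9, N7 is bonded to N6 and to C3, and N6 and N7 are joined by a double bond. The methylsulfonyl group is still on N4, the nitro group on C3 and the ethyl group on C9.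

Lay the two sides next to each other. N4-C9 and N7-C3 are the new bonds, so two bonds form. C9-C3 is drawn double on the left and single on the right, and the same holds for N4-N6.

The step drawn here, read from left to right, is a 1,3-dipolar cycloaddition of an azide to an alkene.

Now we walk along the path, and two conventions come with us. Unless something else is named, barriers are counted from the complex of the two partners and given in electronic energy, in the gas phase, at B3LYP-D3(BJ)/def2-SVP. Also, by bond order is meant the Wiberg bond order in the IAO basis.

Start with the atom pairs N4 and C9, N7 and C3: 4% into the stretch of the path in which the bonds change, the electronic energy at B3LYP-D3(BJ)/def2-SVP in the gas phase stands at 12.4 kcal/mol above the complex of the two partners; N4-C9 is 2.44 Å long (bond order 0.07), N7-C3 is 2.69 Å long (0.04).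

Where does the transition state lie? 46% of the stretch of the path in which the bonds change lies before the transition state.

How high does it stand? The computed climb comes out as a barrier of 21.7 kcal/mol in electronic energy above the complex of the two partners at B3LYP-D3(BJ)/def2-SVP in the gas phase. Beside it stands a barrier of 24.4 kcal/mol in electronic energy above the complex of the two partners at ωB97M-V/def2-TZVP//B3LYP-D3(BJ)/def2-SVP in the gas phase.

How far have the forming bonds come at that saddle point? At the transition state the two forming bonds stand, on average, at 36% of their change in bond order; under 40% counts as early and over 60% as late, so it is early; the per cent of the stretch measures something else, the place on the way. The path has a single stage.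

Now look again at N4 and C9, and at N7 and C3: 50% into the stretch of the path in which the bonds change, the electronic energy at B3LYP-D3(BJ)/def2-SVP in the gas phase stands at 21.5 kcal/mol above the complex of the two partners; N4-C9 is 2.02 Å long (bond order 0.42), N7-C3 is 2.16 Å long (0.37).

At 50% of that stretch the path is not yet at its end: the energy there lies 34.8 kcal/mol above the minimum at the product end of the path. The calculation gives a reaction energy of -13.3 kcal/mol in electronic energy between the minima at the two ends of the path at B3LYP-D3(BJ)/def2-SVP in the gas phase.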